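Both paths start from the same two molecules, the diazo compound `COC(=O)[C:4](S(C)(=O)=O)=[N+:5]=[N-:6]` and the terminal alkyne `FC(F)(F)[C:2]#[CH:3]`. In the first, C4 carries a methyl ester group, a methylsulfonyl group and the nitrogen pair N5 and N6, with a formal positive charge on N5 and a formal negative charge on N6. In the second, C3 bears a hydrogen, C2 bears the trifluoromethyl group, and a triple bond joins these two carbons. Every atom of both molecules stays in the product, the two nitrogens included. Each product holds a five-membered ring. That ring is made up of C4, N5, N6, C2 and C3 on either path, and C4 keeps its ester and methylsulfonyl groups. The triple bond C2-C3 of `C#CC(F)(F)F` is a double bond in either product, and the double bond C4-N5 of the diazo compound becomes a single bond.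

The fork lies in how the ends of the two molecules pair up. The substituted carbon at nitrogen path is drawn as `COC(=O)[C:4](S(C)(=O)=O)=[N+:5]=[N-:6].FC(F)(F)[C:2]#[CH:3]>>COC(=O)[C@@:4]1(S(C)(=O)=O)[N:5]=[N:6][C:2](C(F)(F)F)=[CH:3]1`. Here C4-C3 forms and N6-C2 forms. In its product, C2 with the trifluoromethyl group is bonded to N6, and C3 with its hydrogen is bonded to C4. The substituted carbon at carbon path is drawn as `COC(=O)[C:4](S(C)(=O)=O)=[N+:5]=[N-:6].FC(F)(F)[C:2]#[CH:3]>>COC(=O)[C@@:4]1(S(C)(=O)=O)[N:5]=[N:6][CH:3]=[C:2]1C(F)(F)F`. Here C4-C2 forms and N6-C3 forms. In its product, C2 with the trifluoromethyl group is bonded to C4, and C3 with its hydrogen is bonded to N6.

By bond order is meant the Wiberg bond order in the IAO basis, at B3LYP-D3(BJ)/def2-SVP. Several questions are open. How far have the new bonds come at each transition state? How high is each barrier? What sets the two transition states apart? How do the two products compare in energy?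

The two saddle points share one feature of shape: both are s-trans, with the oxygen of the carbonyl group on C4 on the side of its bond to C4 away from the double bond C4-N5. Now the first pairing. Of its two new bonds, C4-C3 stands at 31% of its change in bond order at the transition state of the substituted carbon at nitrogen path, and N6-C2 stands at 24% of its change in bond order. Now the second pairing. Of its two new bonds, C4-C2 stands at 29% of its change in bond order at the transition state of the substituted carbon at carbon path, and N6-C3 stands at 29% of its change in bond order.

The energies come next. For these, here the level is ωB97M-V/def2-TZVP//B3LYP-D3(BJ)/def2-SVP in the gas phase, energies are told in electronic energy and a barrier is measured from the separated molecules, save where something else is named. In the calculation, from the substituted carbon at nitrogen path to the substituted carbon at carbon path the barrier in electronic energy above the separated molecules at ωB97M-V/def2-TZVP//B3LYP-D3(BJ)/def2-SVP in the gas phase goes up by 2.2 kcal/mol, from 18.6 kcal/mol to 20.8 kcal/mol. With both barriers on the common scale, the substituted carbon at nitrogen path is favoured over the substituted carbon at carbon path, of the paths computed.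

What distinguishes the two saddle points? The overall progress of bond making is one measure: the mean share of their change in bond order that the two forming bonds have made at the transition state of the substituted carbon at nitrogen path, 27%, and that at the transition state of the substituted carbon at carbon path, 29%, are about the same. How evenly do the two new bonds grow within each structure? On this question, the synchronicity at the transition state of the substituted carbon at carbon path, 1.00, is larger than that at the transition state of the substituted carbon at nitrogen path, 0.87. For the second pairing the computed picture is plain: N6-C3 and C4-C2 are about equally far along at the transition state of the substituted carbon at carbon path. Where do the saddle points stand between the starting molecules and the ring? Both questions of position have one answer: the transition state is early in both paths.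

The two rings remain to be set side by side. Computed for the two products, the reaction energy in electronic energy between the separate, relaxed molecules of the two sides at ωB97M-V/def2-TZVP//B3LYP-D3(BJ)/def2-SVP in the gas phase on the substituted carbon at carbon path, -47.9 kcal/mol, is higher than that on the substituted carbon at nitrogen path, -50.3 kcal/mol. A second pair of barriers stands beside those already given: the barrier in electronic energy above the separated molecules at B3LYP-D3(BJ)/def2-SVP in the gas phase on the substituted carbon at nitrogen path, 13.4 kcal/mol, and that on the substituted carbon at carbon path, 13.3 kcal/mol, are about the same.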